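All eight paths start from one pair of molecules: the diene `C/[CH:6]=[CH:1]/[CH:8]=[CH2:3]` and the dienophile `O=C1C=CC(=O)C(Br)=C1`, a six-membered ring with two carbonyl groups, one bromine and two carbon-carbon double bonds. In every path, the two ends of the diene, the methylene end C3 and the methyl-bearing end C6, each form one new carbon-carbon bond to one double bond of the ring. The reacting atoms form a ring of six atoms at the transition state. The two inner carbons of the diene, C8 and C1, end up joined by the double bond of the new six-membered ring.

The paths part at the dienophile. One of its double bonds carries two hydrogens, and the labels of `O=C1C=C(Br)C(=O)[CH:4]=[CH:5]1` call its carbons C4 and C5, with C4 next to the carbonyl group that adjoins the bromine-bearing carbon. The other double bond carries the bromine, and the labels of `O=C1C=CC(=O)[CH:7]=[C:2]1Br` call its carbons C7 and C2, with bromine on C2. On the hydrogen-bearing double bond, path 1 (endo) and path 2 (exo) form C3-C5 and C6-C4, while path 3 (endo) and path 4 (exo) form C3-C4 and C6-C5. On the bromine-bearing double bond, path 5 (endo) and path 6 (exo) form C3-C2 and C6-C7, while path 7 (endo) and path 8 (exo) form C3-C7 and C6-C2. Drawn in full, path 8 is `C/[CH:6]=[CH:1]/[CH:8]=[CH2:3].O=C1C=CC(=O)[CH:7]=[C:2]1Br>>C[C@@H:6]1[CH:1]=[CH:8][CH2:3][C@H:7]2C(=O)C=CC(=O)[C@@:2]12Br`, and path 1 is `C/[CH:6]=[CH:1]/[CH:8]=[CH2:3].O=C1C=C(Br)C(=O)[CH:4]=[CH:5]1>>C[C@@H:6]1[CH:1]=[CH:8][CH2:3][C@@H:5]2C(=O)C=C(Br)C(=O)[C@H:4]12`. Which double bond, which orientation and which of the endo and exo forms give which barrier? How do the two new bonds compare at each transition state?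

To follow the changing bonds, charges are IAO charges and bond orders are Wiberg bond orders in the IAO basis, at B3LYP-D3(BJ)/def2-SVP. In the drawn structures, C3-C8 and C1-C6 drop to a single bond, C8-C1 rises to a double bond, and the reacting double bond of the ring drops to a single bond.

The geometries of the saddle points come next. On the hydrogen-bearing double bond, the endo structure with C3 on C5 has lengths of 2.00 Å for C3-C5 and 2.51 Å for C6-C4 at the transition state of path 1, and its exo counterpart has lengths of 2.09 Å for C3-C5 and 2.42 Å for C6-C4 at the transition state of path 2. With C3 on C4, the endo structure has lengths of 2.07 Å for C3-C4 and 2.37 Å for C6-C5 at the transition state of path 3, and its exo counterpart has lengths of 2.12 Å for C3-C4 and 2.38 Å for C6-C5 at the transition state of path 4. On the bromine-bearing double bond, the endo structure with C3 on C2 has lengths of 2.24 Å for C3-C2 and 2.20 Å for C6-C7 at the transition state of path 5, and its exo counterpart has lengths of 2.17 Å for C3-C2 and 2.31 Å for C6-C7 at the transition state of path 6. With C3 on C7, the endo structure has lengths of 1.96 Å for C3-C7 and 2.75 Å for C6-C2 at the transition state of path 7, and its exo counterpart has lengths of 1.98 Å for C3-C7 and 2.69 Å for C6-C2 at the transition state of path 8.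

How high do these saddle points stand? For their heights, energies are given in electronic energy at ωB97M-V/def2-TZVP//B3LYP-D3(BJ)/def2-SVP in the gas phase, unless something else is named, and a barrier is counted from the separated molecules. In rising order of the barrier in electronic energy above the separated molecules at ωB97M-V/def2-TZVP//B3LYP-D3(BJ)/def2-SVP in the gas phase: path 1, 10.5 kcal/mol, and path 7, 10.7 kcal/mol, and path 3, 10.8 kcal/mol, about the same; path 5, 12.7 kcal/mol; path 2, 13.8 kcal/mol, and path 4, 14.0 kcal/mol, and path 8, 14.5 kcal/mol, about the same; path 6, 15.7 kcal/mol. The series as a whole covers a range of 5.2 kcal/mol between the lowest and the highest value of the barrier in electronic energy above the separated molecules at ωB97M-V/def2-TZVP//B3LYP-D3(BJ)/def2-SVP in the gas phase in the series. For the endo and exo forms that share C3-C5 and C6-C4, the barrier in electronic energy above the separated molecules at ωB97M-V/def2-TZVP//B3LYP-D3(BJ)/def2-SVP in the gas phase of path 1 lies 3.3 kcal/mol below that of path 2. Two of the endo paths now stand side by side: the barrier in electronic energy above the separated molecules at ωB97M-V/def2-TZVP//B3LYP-D3(BJ)/def2-SVP in the gas phase of path 7 and that of path 1 lie 0.2 kcal/mol apart, which counts as about the same. Path 1 and path 7 lie too close to name a winner. A third endo path joins the comparison: the barrier in electronic energy above the separated molecules at ωB97M-V/def2-TZVP//B3LYP-D3(BJ)/def2-SVP in the gas phase of path 1 and that of path 3 lie 0.3 kcal/mol apart, which counts as about the same.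

What sets the transition states apart? In the calculation, the transition state is early in all eight paths. Among the endo structures, at the transition state of path 1, C6-C4 is less advanced than C3-C5, and at the transition state of path 7, C6-C2 is less advanced than C3-C7. For the two exo structures on the bromine-bearing double bond, at the transition state of path 8, C3-C7 is further along than C6-C2, and C3-C2 and C6-C7 are about equally far along at the transition state of path 6. The bromine-bearing carbon offers a further contrast. Where C2 bonds to C3, the endo structure has C2 with a charge of -0.10 e at the transition state of path 5, and the exo structure has C2 with a charge of -0.09 e at the transition state of path 6. Where C2 bonds to C6, the endo structure has C2 with a charge of -0.13 e at the transition state of path 7, and the exo structure has C2 with a charge of -0.14 e at the transition state of path 8.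

Now the products. Path 1 ends in `C[C@@H]1C=CC[C@@H]2C(=O)C=C(Br)C(=O)[C@H]12`, and path 6 ends in `C[C@@H]1C=CC[C@@]2(Br)C(=O)C=CC(=O)[C@@H]12`. The first of these structures comes to a reaction energy on path 1 of -42.4 kcal/mol in electronic energy between the separate, relaxed molecules of the two sides at ωB97M-V/def2-TZVP//B3LYP-D3(BJ)/def2-SVP in the gas phase. The second comes to a reaction energy on path 6 of -45.5 kcal/mol in electronic energy between the separate, relaxed molecules of the two sides at ωB97M-V/def2-TZVP//B3LYP-D3(BJ)/def2-SVP in the gas phase. Does the reaction energy go along with the barrier here?

Among the eight paths, in every pair that differs in both, the lower barrier in electronic energy above the separated molecules at ωB97M-V/def2-TZVP//B3LYP-D3(BJ)/def2-SVP in the gas phase goes with the higher reaction energy between the separate, relaxed molecules of the two sides; in nine further pairs the barrier differs though the reaction energy does not.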